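In `CC[C@@:3]1(c2ccccc2Cl)[CH2:4][C:1](=O)[O:8]1>>CC[C:3](c1ccccc1Cl)=[CH2:4].O=[C:1]=[O:8]`, the bonds to be broken are C4-C1 and C3-O8, and no bond forms between atoms that start apart. C4-C3 and O8-C1 each rise to a double bond.

As drawn, from left to right, this step is a loss of carbon dioxide from a beta-lactone ([2+2] cycloreversion to an alkene).

What is the reactant? It is `CC[C@@:3]1(c2ccccc2Cl)[CH2:4][C:1](=O)[O:8]1`, and it contains a four-membered ring of three carbons and one oxygen. Going round that ring from C3, the atoms are C4, C1 and O8, and O8 closes back onto C3. C1 is the carbonyl carbon of the lactone: it carries a doubly bonded oxygen outside the ring and a single bond to O8 inside it.

What does C3 carry? C3 has no hydrogen. Its four bonds go to O8, to C4, to an ethyl group and to a phenyl ring. That phenyl ring has a chlorine atom on the ring carbon next to the one bonded to C3, in the ortho position. C3 is a stereocentre in the reactant.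

What sits on the other ring atoms? C4 is a methylene group with two hydrogens, placed between C3 and C1. O8 has two neighbours in the reactant, C1 and C3, and carries no group of its own. The carbonyl oxygen on C1 is the one other heteroatom attached to the ring.

What comes out at the far end? The products are `CC[C:3](c1ccccc1Cl)=[CH2:4]` and `O=[C:1]=[O:8]`. In the alkene, C3 keeps the ethyl group and the chlorinated phenyl ring, and C4 keeps its two hydrogens as a terminal methylene end. C3 there has three neighbours and is not a stereocentre. In carbon dioxide, C1 holds two oxygens, O8 and the former carbonyl oxygen, each by a double bond.

Which atoms stay joined? C3 stays bonded to C4, and C1 stays bonded to O8. The ring therefore divides into two pairs of atoms, one pair in each product. No hydrogen changes its partner, and the chlorine stays on its ring carbon.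

A bond's progress is the share made of its change in Wiberg bond order from end to end of the path; the energies, electronic, in the gas phase, at B3LYP-D3(BJ)/def2-SVP, count from the minimum at the reactant end of the path. 33.6 kcal/mol is the barrier, -11.6 kcal/mol the reaction energy. The saddle point has C4-C1 at 1.73 Å (bond order 0.62) and C3-O8 at 2.24 Å (bond order 0.16).

At the saddle point the two breaking bonds have come 58% of their way on the mean; its class, 142 steps computed alike, has a median of 59%, with eight of ten from 57% to 60%: this step lies at the lower edge of that span, within a point of its end. Up to a reaction energy of -14.7 kcal/mol, their median, these steps make up the more downhill half, with saddle points at a median of 59%; the other half at 59%: within a point of each other: in this class the two halves do not part; this step is of the less downhill half. Its class beside two others computed alike, in the order of their median reaction energies; each gives that median and the median of how far the bonds have come at the saddle points: 67 steps of the kind an allylboration of an aldehyde: -36.4 kcal/mol, 38%; this step's own class, 142 steps: -14.7 kcal/mol, 59%; 49 steps of the kind a loss of carbon monoxide from a pyrrole-2,3-dione to an imidoylketene: +39.7 kcal/mol, 75%.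

Over the steps of this step's class the bond in C4-C1's place is the further along at the saddle point in 0 of every 100, the one in C3-O8's place in 98; in 2 the two are level or no call can be made; in this step C3-O8 is the further along. A next step of this step's class has 2 points to allow for around the class's median: eight of ten or more of its steps keep within that. At the more reliable ωB97M-V/def2-TZVP the median reaction energy for the loss of carbon monoxide from a pyrrole-2,3-dione to an imidoylketene would be about +31 kcal/mol in place of +39.7 kcal/mol.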